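`O=[N+]([O-])c1ccc([C:8]#[N+:2][CH2-:7])cc1.COC[C:9]#[CH:6]`

Two bonds have to be made, C8-C9 and C7-C6, and two drawn triple bonds, C8-N2 and C9-C6, each have to give up one of their three links; you can read all of this off the reaction as drawn: `O=[N+]([O-])c1ccc([C:8]#[N+:2][CH2-:7])cc1.COC[C:9]#[CH:6]>>COC[C:9]1=[CH:6][CH2:7][N:2]=[C:8]1c1ccc([N+](=O)[O-])cc1`.

The step drawn here, read from left to right, is a 1,3-dipolar cycloaddition of a nitrile ylide to an alkyne.

Take the left side atom by atom. C8 carries the nitrophenyl ring and is drawn with a triple bond to N2. N2 has the formal positive charge, and it is joined to C7, a methylene end with the formal negative charge. In the alkyne, C9 carries the methoxymethyl group, C6 is the terminal carbon with its one hydrogen, and C9-C6 is the triple bond.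

Now the right side. The atoms C8, N2, C7, C6 and C9 form a five-membered ring, with C8 joined to C9 and C7 joined to C6. C8-N2 is drawn double there, and so is C9-C6. The formal charges on N2 and C7 are gone. C7 keeps its two hydrogens and is joined to N2 and C6. You can see that the nitrophenyl ring still stands on C8 and the methoxymethyl group on C9, so the two substituents end up on neighbouring ring atoms. The nitro group is drawn alike on both sides.

Those are the structures; now let us walk along the path. Energies are given in electronic energy at B3LYP-D3(BJ)/def2-SVP in the gas phase, unless something else is named, and a barrier is counted from the complex of the two partners. The bond orders are of Wiberg's kind, in the IAO basis and the charges are IAO charges.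

Keep your eye on two pairs of atoms: C8 with C9, and C7 with C6. The point at 2% of the stretch of the path in which the bonds change has an electronic energy at B3LYP-D3(BJ)/def2-SVP in the gas phase of 7.7 kcal/mol above the complex of the two partners, with 2.75 Å for C8-C9 (bond order 0.06), 2.82 Å for C7-C6 (0.06).

Where does the transition state lie? 27% of the stretch of the path in which the bonds change lies before the transition state. How high does it stand? The calculation gives a barrier of 11.0 kcal/mol in electronic energy above the complex of the two partners at B3LYP-D3(BJ)/def2-SVP in the gas phase. Right beside it stands a barrier of 10.7 kcal/mol in electronic energy above the complex of the two partners at ωB97M-V/def2-TZVP//B3LYP-D3(BJ)/def2-SVP in the gas phase. The path runs in one stage.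

And how far have the two forming bonds come at the transition state? At the transition state the two forming bonds stand, on average, at 19% of their change in bond order; under 40% counts as early and over 60% as late, so it is early; the per cent of the stretch measures something else, the place on the way.

What do C8-C9 and C7-C6 look like at the close of the stretch? The point at 100% of the stretch of the path in which the bonds change has an electronic energy at B3LYP-D3(BJ)/def2-SVP in the gas phase of 67.6 kcal/mol below the complex of the two partners, with 1.67 Å for C8-C9 (bond order 0.97), 1.52 Å for C7-C6 (1.01).

The path goes on beyond the point at 100% of that stretch: the energy there is still 19.6 kcal/mol above the minimum at the product end of the path. The step comes with a -87.2 kcal/mol reaction energy in electronic energy between the minima at the two ends of the path at B3LYP-D3(BJ)/def2-SVP in the gas phase.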